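Take the step as drawn, `CO[c:9]1[cH:1][cH:2]o[cH:4]1.CCC(=O)/[CH:8]=[CH:3]\C>>CCC(=O)[C@H:8]1[C@H:2]2O[C@H:4]([C:9](OC)=[CH:1]2)[C@H:3]1C`, and look at what sits on the reacting atoms. In the five-membered ring of the first molecule, C2 and C4 each carry a hydrogen, and both are bonded to the ring oxygen. What stands next to them? Beside C4 you find C9, which bears the methoxy group; beside C2 you find C1, which bears a hydrogen. In the second molecule, C8 carries the propanoyl group and C3 carries a methyl group. Which bonds must form? Two: C2-C8 forms and C4-C3 forms. In the drawn product C1-C9 rises to a double bond and C1-C2, C4-C9 and C8-C3 drop to single bonds, and the ring oxygen bridges C2 and C4.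

The step drawn here, read from left to right, is a Diels-Alder reaction.

At the saddle point the reacting atoms form a ring of six atoms, and the transition state is exo. Note how the geometries were found: the saddle point and the minima on both sides were optimised at B3LYP-D3(BJ)/def2-SVP, and every other level you meet here is a single point on those geometries. Two questions are open. How high is the barrier? And how far does that number differ from level to level?

Energies are given in electronic energy at B3LYP-D3(BJ)/def2-SVP in the gas phase and a barrier is counted from the separated molecules, unless something else is named. The calculation arrives at a barrier of 14.3 kcal/mol in electronic energy above the separated molecules at B3LYP-D3(BJ)/def2-SVP in the gas phase. For the step as a whole you have a -12.1 kcal/mol reaction energy in electronic energy between the separate, relaxed molecules of the two sides at B3LYP-D3(BJ)/def2-SVP in the gas phase.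

Now the single points, one level after another. What does the first one give? You get a barrier of 23.0 kcal/mol in electronic energy above the separated molecules at B3LYP/6-31G(d)//B3LYP-D3(BJ)/def2-SVP in the gas phase. The same step then carries a -4.2 kcal/mol reaction energy in electronic energy between the separate, relaxed molecules of the two sides at B3LYP/6-31G(d)//B3LYP-D3(BJ)/def2-SVP in the gas phase. From B3LYP-D3(BJ)/def2-SVP to B3LYP/6-31G(d)//B3LYP-D3(BJ)/def2-SVP the barrier, counted from the separated molecules, rises by 8.7 kcal/mol; both barriers are in electronic energy in the gas phase.

Turn to the next name. Here the saddle point stands at a barrier of 14.8 kcal/mol in electronic energy above the separated molecules at M06-2X/6-31G(d)//B3LYP-D3(BJ)/def2-SVP in the gas phase. The step comes with a -19.2 kcal/mol reaction energy in electronic energy between the separate, relaxed molecules of the two sides at M06-2X/6-31G(d)//B3LYP-D3(BJ)/def2-SVP in the gas phase. From B3LYP-D3(BJ)/def2-SVP to M06-2X/6-31G(d)//B3LYP-D3(BJ)/def2-SVP the barrier, counted from the separated molecules, moves by 0.5 kcal/mol: the two values count as about the same; both barriers are in electronic energy in the gas phase.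

Next come two levels that share a functional name and differ in basis set. The first yields a barrier of 11.0 kcal/mol in electronic energy above the separated molecules at PBE0-D3(BJ)/def2-SVP//B3LYP-D3(BJ)/def2-SVP in the gas phase. Beside it stands a -21.1 kcal/mol reaction energy in electronic energy between the separate, relaxed molecules of the two sides at PBE0-D3(BJ)/def2-SVP//B3LYP-D3(BJ)/def2-SVP in the gas phase. From B3LYP-D3(BJ)/def2-SVP to PBE0-D3(BJ)/def2-SVP//B3LYP-D3(BJ)/def2-SVP the barrier, counted from the separated molecules, falls by 3.3 kcal/mol; both barriers are in electronic energy in the gas phase. And the second? It yields a barrier of 13.3 kcal/mol in electronic energy above the separated molecules at PBE0-D3(BJ)/def2-TZVP//B3LYP-D3(BJ)/def2-SVP in the gas phase. Its partner for the step is a -18.2 kcal/mol reaction energy in electronic energy between the separate, relaxed molecules of the two sides at PBE0-D3(BJ)/def2-TZVP//B3LYP-D3(BJ)/def2-SVP in the gas phase.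

One level remains. What does it give you? The answer is a barrier of 16.6 kcal/mol in electronic energy above the separated molecules at ωB97X-D/def2-SVP//B3LYP-D3(BJ)/def2-SVP in the gas phase. For the step you read a -18.9 kcal/mol reaction energy in electronic energy between the separate, relaxed molecules of the two sides at ωB97X-D/def2-SVP//B3LYP-D3(BJ)/def2-SVP in the gas phase. From B3LYP-D3(BJ)/def2-SVP to ωB97X-D/def2-SVP//B3LYP-D3(BJ)/def2-SVP the barrier, counted from the separated molecules, rises by 2.3 kcal/mol; both barriers are in electronic energy in the gas phase.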